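`Clc1ccc([N:9]=[N+:6]=[N-:5])cc1.O=[N+]([O-])[C:8]1=[CH:3]CCC1`

The forecaster's first thought went to the nitro group on C8 in this drawing: `Clc1ccc([N:9]=[N+:6]=[N-:5])cc1.O=[N+]([O-])[C:8]1=[CH:3]CCC1>>O=[N+]([O-])[C@@:8]12CCC[C@@H:3]1[N:9](c1ccc(Cl)cc1)[N:6]=[N:5]2`. The step drawn here, read from left to right, is a 1,3-dipolar cycloaddition of an azide to an alkene. Partner A is `[N-:5]=[N+:6]=[N:9]c1ccc(Cl)cc1`, which bears N5, N6 and N9, and partner B is `O=[N+]([O-])[C:8]1=[CH:3]CCC1`, which bears C3 and C8.

Before anything is granted, what does the drawing itself settle? It settles the connections. Two bonds must form, N9-C3 and N5-C8, and the ring bond C3-C8 drops to a single bond, as does N6-N9 in the azide. N9 carries the chlorinated benzene ring, N5 is the terminal nitrogen of the azide, C8 carries the nitro group and C3 carries a hydrogen. The drawing leaves open how each new bond stands at the top of the climb, and how high that top lies.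

The forecaster reasoned that the nitro group should make C3 the electron-poor end of the alkene. It reasoned that the highest occupied orbital of the azide would feed the empty orbital of partner B. The forecaster expected the largest coefficient of that empty orbital on C3. From this it concluded that N9-C3 should be the shorter forming bond, with N5-C8 trailing. The forecaster thought the aryl group on N9 would keep that imbalance moderate. For the height, the forecaster thought partner A a rather unreactive dipole and partner B a cyclic alkene substituted at one end, and it judged the barrier from those two points with entropy included. The forecaster pictured the forming bonds as still long and the alkene as only partly pyramidalized, and it concluded that the transition state would be central.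

What can the calculation say on each of these? Start with the distance at C3. The optimised saddle point has N9-C3 at 2.12 Å at the transition state. The forecast of 2.12 Å for N9-C3 was exactly right, which counts as a hit. Next, the distance at C8. The same structure has N5-C8 at 2.19 Å. The forecast of 2.40 Å for N5-C8 was 0.21 Å too long. What are these distances to be measured against? The finished ring has N9-C3 at 1.47 Å at the product end of the path and N5-C8 at 1.48 Å.

A length is one measure of a bond; how much bond stands there is a separate question. Charges are IAO charges and bond orders are Wiberg bond orders in the IAO basis, at B3LYP-D3(BJ)/def2-SVP. The two new contacts carry a bond order of 0.34 for N9-C3 at the transition state and a bond order of 0.31 for N5-C8. Inside the partners, the saddle point shows a bond order of 1.44 for C3-C8 and a bond order of 2.13 for N5-N6. How much of the journey does that represent? N9-C3 has made 36% of its change in bond order, and N5-C8 has made 32% of its change in bond order. On average the two forming bonds stand at 34% of their change in bond order. As for the look of the saddle point, the blind forecast that the transition state would be central does not hold: the transition state is early. Does one bond run off on its own along the path? Along the path N9-C3 and N5-C8 change together, and along the path the bonds change in one stage.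

Energies remain, and their convention has to be fixed before any of them appears. The level is ωB97M-V/def2-TZVP//B3LYP-D3(BJ)/def2-SVP in the gas phase, the energies are given in free energy (low modes after Grimme, 1 M) and a barrier is counted from the complex of the two partners, unless something else is named. What does it take to bend the two molecules into their saddle-point shapes? Reaching that geometry takes 19.8 kcal/mol of electronic energy to distort partner A into its transition-state shape at B3LYP-D3(BJ)/def2-SVP in the gas phase. The second molecule needs 7.5 kcal/mol of electronic energy to distort partner B into its transition-state shape at B3LYP-D3(BJ)/def2-SVP in the gas phase. What comes back once the distorted partners meet? Their contact brings an electronic interaction energy of -17.7 kcal/mol between the two distorted partners at the transition state at B3LYP-D3(BJ)/def2-SVP in the gas phase.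

Where does the path end? The step closes with a -20.1 kcal/mol reaction energy between the minima at the two ends of the path, in free energy (low modes after Grimme, 1 M) at ωB97M-V/def2-TZVP//B3LYP-D3(BJ)/def2-SVP in the gas phase. That leaves the height. One figure for it is a barrier of 9.7 kcal/mol above the separated molecules, in electronic energy at B3LYP-D3(BJ)/def2-SVP in the gas phase. The figure this whole question has been after is a barrier of 25.3 kcal/mol above the complex of the two partners, in free energy (low modes after Grimme, 1 M) at ωB97M-V/def2-TZVP//B3LYP-D3(BJ)/def2-SVP in the gas phase. The blind forecast of 24.0 kcal/mol for the barrier in free energy (low modes after Grimme, 1 M) above the complex of the two partners at ωB97M-V/def2-TZVP//B3LYP-D3(BJ)/def2-SVP in the gas phase was 1.3 kcal/mol too low, which counts as a hit.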